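In `CN(C)C(=O)[CH:3]=[N+:2]=[N-:6].FC(F)(F)C[C:5]#[CH:7]>>CN(C)C(=O)[C@H:3]1[N:2]=[N:6][CH:7]=[C:5]1CC(F)(F)F` the carbon C3 of the diazo compound carries a dimethylcarbamoyl group. In `c1ccc([CH:3]=[N+:2]=[N-:6])cc1.FC(F)(F)C[C:5]#[CH:7]>>FC(F)(F)C[C:5]1=[CH:7][N:6]=[N:2][C@@H:3]1c1ccccc1` the same carbon carries a phenyl group. Everything else is shared: the diazo unit of C3, N2 and N6, and the partner `[CH:7]#[C:5]CC(F)(F)F`, whose terminal alkyne carbon C7 bears a hydrogen and whose C5 bears a methylene end with the trifluoromethyl group on it.

Which bonds change can be read from the drawings. C3-C5 forms and N6-C7 forms, and the new ring holds C3, N2, N6, C7 and C5, five atoms in all. C3-N2 drops to a single bond, and the triple bond C5-C7 becomes a double bond. The varied group stands directly on C3, an atom that gains a bond, and its own atoms take part in none of these drawn changes.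

What does the exchange of phenyl for dimethylcarbamoyl do to the barrier? The level is ωB97M-V/def2-TZVP//B3LYP-D3(BJ)/def2-SVP in the gas phase, the energies are given in electronic energy and a barrier is counted from the separated molecules, unless something else is named. On that footing, going from the phenyl member to the dimethylcarbamoyl member raises the barrier in electronic energy above the separated molecules at ωB97M-V/def2-TZVP//B3LYP-D3(BJ)/def2-SVP in the gas phase by 4.4 kcal/mol, from 14.7 kcal/mol to 19.1 kcal/mol.

Now the transition states, one bond at a time. The exchanged group sits on C3, and the bond to ask about is C3-C5; then comes N6-C7, at the other end of the forming ring. Bond orders are Wiberg bond orders in the IAO basis, at B3LYP-D3(BJ)/def2-SVP. How far has each of these two bonds come in each member, and how evenly do they change? The two members are about the same in the mean share of their change in bond order that the two forming bonds have made, the share of its change in bond order that C3-C5 has made, the share of its change in bond order that N6-C7 has made and the synchronicity, all at the transition state.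

Within the phenyl member, does one of the two new bonds stand out from the other? At the transition state of the phenyl member, C3-C5 and N6-C7 are about equally far along.

Where on the path does the saddle point lie for the two members? The transition state is early in both members.

Where does the step end? With the ring closed, the reaction energy in electronic energy between the separate, relaxed molecules of the two sides at ωB97M-V/def2-TZVP//B3LYP-D3(BJ)/def2-SVP in the gas phase for the phenyl member, -54.7 kcal/mol, is lower than that for the dimethylcarbamoyl member, -53.5 kcal/mol.

How do the two barriers stand at the method that supplied the geometries? There, the barrier in electronic energy above the separated molecules at B3LYP-D3(BJ)/def2-SVP in the gas phase for the dimethylcarbamoyl member, 12.6 kcal/mol, is higher than that for the phenyl member, 10.1 kcal/mol.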